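`[C@@H:4]1([OH:5])[CH2:9][O:1][C@H:3]([C@@H:7]([C@H:6]1[O:10]C)[OH:2])[O:8]c1ccc2c(c1)cccc2`

The rings first, as you asked how this molecule moves: a naphthalene unit is joined through the ether oxygen O8 to C3 of a tetrahydropyran ring, and those ring systems connect only through that oxygen. Here is the molecule: `[C@@H:4]1([OH:5])[CH2:9][O:1][C@H:3]([C@@H:7]([C@H:6]1[O:10]C)[OH:2])[O:8]c1ccc2c(c1)cccc2`. The moving part is the oxygen ring itself, C7-C3-O1-C9-C4-C6. What happens here is a tetrahydropyran ring leaving its chair. Around that ring, C7 and C4 carry the hydroxyl oxygens O2 and O5, C6 carries the methoxy oxygen O10, and C9 is a methylene between O1 and C4. The structures and energies stem from OrbMol v2 (a neural network potential).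

The forecaster, working from the drawing alone, began with a chair free of axial crowding, held only by weak contacts between neighbouring oxygens. It reasoned that leaving the chair cost the torsional strain of a half-chair-like passage, eased a little by the ring oxygen O1, which carries no hydrogens and has shorter bonds. It then added dipolar repulsion, in the mistaken belief that the polar groups on C3, C7, C6 and C4 had to pass through nearly eclipsed oxygen-oxygen arrangements (neighbouring groups are trans, so where the ring flattens they eclipse hydrogens, not each other), and allowed that hydroxyl rotation relieved part of this. That put the barrier somewhat above the ring flip of plain tetrahydropyran. For the end point it weighed the intrinsic penalty of the twist-boat against gains: O8 on C3 turning more axial-like let the ring oxygen donate into the carbon-oxygen bond, and the hydroxyls O2 and O5 came near enough across the ring for a real hydrogen bond. The lost neighbour contacts counted against those gains, while the naphthyl and methoxy groups stayed largely out of the account. The forecaster therefore placed the end a moderate step above the start.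

Now for the calculation. From the chair the ring passes to a twist-boat. In the chair, O2 on C7 is equatorial, O8 on C3 is equatorial, O5 on C4 is equatorial and O10 on C6 is equatorial. The potential stands in for ωB97M-V/def2-TZVPD. The ring's puckering amplitude reads 0.56 Å at the transition state, against 0.58 Å in the chair and 0.77 Å in the twist-boat. Values are gas-phase electronic energy, counted from the starting minimum. The ring passes over a saddle point 8.6 kcal/mol above the start. A single starting conformer lies behind the barrier. On the barrier the forecaster offered 10.0 kcal/mol, which is 1.4 kcal/mol too high. Counted from the start, the final form is 4.3 kcal/mol higher. For the end minus the start the forecast stood at 4.5 kcal/mol, 0.2 kcal/mol too high. The end form sits behind a barrier of 4.3 kcal/mol for the way back. The other chair lies beyond this step and was not computed.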